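Reading the groups off `CC[C:9]#[N+:2][CH-:5]/[CH:1]=[CH:10]\[CH3:3]>>CC/[CH:9]=[N:2]/[CH:5]=[CH:1]\[CH:10]=[CH2:3]`: C9, the nitrile carbon, carries an ethyl group and holds no hydrogen, while C3 is the methyl carbon on C10 and holds H3. The step drawn here, read from left to right, is a [1,6] shift of hydrogen from a methyl group, cis to the dipole on the far carbon of the vinyl group, to the nitrile carbon of a C-vinyl nitrile ylide, giving a 2-azatriene. Note for later: the left-hand molecule is an open-chain ylide, neutral overall, with a formal plus on N2 and a formal minus on C5. The right-hand molecule is an open-chain azatriene with no formal charges anywhere. H3-C9 is the new bond on the product side, and H3-C3 is gone. C3-C10 rises to a double bond, so C3 is a methylene end in the product. C10-C1 drops to a single bond. C1-C5 rises to a double bond. The triple bond at the nitrile carbon is drawn as a double bond to nitrogen on the product side, and the ethyl group stays on that carbon beside H3. Everything here is at B3LYP-D3(BJ)/def2-SVP in the gas phase, the geometries and harmonic frequencies too; each reaction energy is the difference between the reactant and the product, each at its lowest located minimum: what the product side has, less what the reactant side has; the class is one in which one molecule becomes another; the free energies refer to 298.15 K and to ideal gases at 1 atm each; by the entropy term is meant minus the temperature times the step's change of entropy: plus where entropy falls, minus where it rises. This step's reaction energy: -25.0 kcal/mol in electronic energy, -22.9 kcal/mol in free energy; the correction is +2.1 kcal/mol. The number of molecules stays the same, so translation and nearly all rotation carry over: the entropy term alone comes to +1.6 kcal/mol; zero-point energy and thermal enthalpy account for the other +0.5 kcal/mol of the correction. Over 17,607 computed steps of every class in which one molecule becomes another (up to 26 non-hydrogen atoms), the corrections have their median at +0.1 kcal/mol; -1.6 kcal/mol to +3.1 kcal/mol holds four in five; so the rule by the count of molecules reads, for a step of no known class: its electronic reaction energy unchanged, with 3.0 kcal/mol as the margin. For the 166 steps counted in this class alone the correction has a median of +2.2 kcal/mol and spans +1.3 kcal/mol to +3.2 kcal/mol in four cases of five; this step lies inside that range. For a further step of the class: add 2.2 kcal/mol to its electronic reaction energy to obtain the one in free energy; margin 1.0 kcal/mol (that range's widest reach from the median: at least four in five of the counted corrections are inside that margin); the margins told here describe the correction's spread, not the reaction energy's accuracy. On this step the rule by the count of molecules adds nothing: -25.0 kcal/mol against -22.9 kcal/mol computed, 2.1 kcal/mol apart, inside the count's margin of 3.0 kcal/mol. By the class's rule the estimate is -25.0 kcal/mol plus 2.2 kcal/mol, or -22.8 kcal/mol: a gap of 0.1 kcal/mol to the computed -22.9 kcal/mol, inside that rule's margin of 1.0 kcal/mol; of the two the class's rule lands nearer.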